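`COC(=O)[C:4]#[N+:6][N-:2]C.CO[C:3]#[CH:1]`

Student: When these two molecules join into the pyrazole ring, what happens to the bonds along the way, and how high is the climb?

Let us start with the bonds that have to be made, named by their labels. C4-C3 forms and N2-C1 forms. Nothing is broken outright. You can read this off the labelled reaction, `COC(=O)[C:4]#[N+:6][N-:2]C.CO[C:3]#[CH:1]>>COC(=O)[c:4]1[n:6][n:2](C)[cH:1][c:3]1OC`.

Now the two partners. The one that brings three atoms to the ring is `COC(=O)[C:4]#[N+:6][N-:2]C`. In it C4 carries the methyl ester group and is drawn with a triple bond to N6, which has a formal positive charge. N6 is joined to N2, which bears a methyl group and a formal negative charge. The other partner is `CO[C:3]#[CH:1]`, an alkyne. Its carbon C3 carries a methoxy group, and its carbon C1 carries a hydrogen. The ester-bearing carbon meets the methoxy-bearing carbon, and the methylated nitrogen meets the alkyne's unsubstituted end. In the product `COC(=O)[c:4]1[n:6][n:2](C)[cH:1][c:3]1OC` the atoms C4, N6, N2, C1 and C3 make up a ring of five members, so the ester and methoxy groups end up on neighbouring ring carbons. The triple bonds drawn at C4-N6 and at C3-C1 are ring bonds in the product.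

That leaves open questions which the drawing alone cannot settle. Where on the path does the transition state lie? Do the bonds change in one go, or is there a pause between them? How long are the two new contacts at the top of the climb? And how high is that top?

Two conventions are needed to follow the path. On the words for bonding: by bond order is meant the Wiberg bond order in the IAO basis, by charge the IAO charge. On the energies: unless something else is named, an energy here is an electronic energy at B3LYP-D3(BJ)/def2-SVP in the gas phase, and a barrier is counted from the complex of the two partners.

Take the shape of the path to begin with, where the calculation finds that along the path the bonds change in one stage. As for the place of the summit, the transition state comes at 19% of the stretch of the path in which the bonds change, and judged by how far the bond changes have come, the transition state is early.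

At that summit, look at the two gaps between the partners, the carbon-carbon one and the nitrogen-carbon one, and at the bond order each has taken on. 19% into the stretch of the path in which the bonds change, the electronic energy at B3LYP-D3(BJ)/def2-SVP in the gas phase stands at 12.1 kcal/mol above the complex of the two partners; C4-C3 is 2.25 Å long (bond order 0.23), N2-C1 is 2.55 Å long (0.17).

The height of the climb is then a barrier of 12.1 kcal/mol in electronic energy above the complex of the two partners at B3LYP-D3(BJ)/def2-SVP in the gas phase. Energies recomputed on the same geometries give a barrier of 13.6 kcal/mol in electronic energy above the complex of the two partners at ωB97M-V/def2-TZVP//B3LYP-D3(BJ)/def2-SVP in the gas phase.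

You may also ask how each new bond proceeds beyond the summit. For the carbon-carbon bond, C4-C3 reaches half of its change at 40% of the stretch of the path in which the bonds change; for the nitrogen-carbon bond, N2-C1 reaches half of its change at 51% of that stretch.

What remains is the product end. There the thing to look at is whether both contacts have reached the lengths of ordinary ring bonds, and where the energy stands against the starting complex. 100% into the stretch of the path in which the bonds change, the electronic energy at B3LYP-D3(BJ)/def2-SVP in the gas phase stands at 84.4 kcal/mol below the complex of the two partners; C4-C3 is 1.45 Å long (bond order 1.19), N2-C1 is 1.46 Å long (1.14).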